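The first thought on seeing these structures goes to the ring that must close: `Fc1ccc([C:4]#[N+:6][O-:2])cc1.FC(F)(F)[C:9]#[CH:3]>>Fc1ccc(-[c:4]2[n:6][o:2][cH:3][c:9]2C(F)(F)F)cc1`.

The step drawn here, read from left to right, is a 1,3-dipolar cycloaddition of a nitrile oxide to an alkyne.

Partner A is `[O-:2][N+:6]#[C:4]c1ccc(F)cc1`, which bears O2, C4 and N6, and partner B is `[CH:3]#[C:9]C(F)(F)F`, which bears C3 and C9.

In partner A, C4 carries the fluorophenyl ring and is bonded to N6, which in turn bears O2. In partner B, C9 carries the trifluoromethyl group and C3 carries hydrogen. Two bonds form: C4-C9 joins the carbon of partner A to the substituted carbon of partner B, and O2-C3 joins the oxygen to the terminal carbon. In the five-membered product ring, N6 lies between C4 and O2, and C3 lies between O2 and C9.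

The forecaster reasoned that two pi bonds would be traded for two sigma bonds in a new ring. It concluded that the step should be strongly exergonic. The forecaster inferred that the transition state should therefore be early, with both new bonds still long. The two lengths were expected to differ. The forecaster argued that C4-C9 should be the shorter bond because it would join the softer, more polarizable termini, and that O2-C3 should be the longer one. On the height of the climb, the forecaster judged the carbon bearing the trifluoromethyl group to be the less favourable site for attack by C4. It expected the barrier to be somewhat raised on that account. It also expected the loss of translational and rotational entropy to add to a free-energy barrier for two molecules becoming one.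

In the calculation, the path has a single stage, and the saddle point on it has a single imaginary frequency of 402i cm-1. The motion in this mode involves both contacts: of the stretching of the two forming bonds in the imaginary mode, C4-C9 makes up 61%.

The optimised structure has C4-C9 at 2.29 Å at the transition state; the forecast of 2.20 Å for C4-C9 turned out 0.09 Å too short, which counts as a hit. The ring then closes with C4-C9 at 1.44 Å at the product end of the path.

The carbon-oxygen contact stands at O2-C3 at 2.20 Å at the transition state. The forecast of 2.40 Å for O2-C3 turned out 0.20 Å too long. The guess that C4-C9 would be the shorter of the two forming bonds at the transition state did not hold. The product ring has O2-C3 at 1.33 Å at the product end of the path.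

Two further measures describe the saddle point, and the bond orders are of Wiberg's kind, in the IAO basis and the charges are IAO charges, at B3LYP-D3(BJ)/def2-SVP. The forming bonds show a C4-C9 bond order of 0.23 at the transition state and an O2-C3 bond order of 0.24. Among the bonds already present in the partners, the same structure holds an N6-O2 bond order of 1.41, a C4-N6 bond order of 2.12 and a C9-C3 bond order of 2.58. Seen as progress, the two forming bonds have made 20% of their change in bond order on average. The structure also has a synchronicity of 0.99 at the transition state. On where the saddle point sits along the path, the blind forecast that the transition state would be early holds: the transition state is early.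

Charge passes between the partners at this point: partner A has given up 0.07 e of charge at the transition state, and partner B has taken up 0.07 e of charge at the transition state. For the frontier orbitals of the two partners, the gap from the HOMO of partner B to the LUMO of partner A at B3LYP-D3(BJ)/def2-SVP, 7.3 eV, is larger than the gap from the HOMO of partner A to the LUMO of partner B at B3LYP-D3(BJ)/def2-SVP, 6.2 eV.

The energies remain, and unless something else is named, an energy here is a free energy (low modes after Grimme, 1 M) at ωB97M-V/def2-TZVP on geometries from B3LYP-D3(BJ)/def2-SVP in the gas phase and a barrier is counted from the separated molecules. Bringing each partner into its saddle-point shape has a price. The electronic distortion energy of partner B at B3LYP-D3(BJ)/def2-SVP in the gas phase, 7.2 kcal/mol, is smaller than that of partner A, 16.1 kcal/mol. Against this stands an electronic interaction energy of -16.7 kcal/mol between the two distorted partners at the transition state at B3LYP-D3(BJ)/def2-SVP in the gas phase.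

For the whole step, the calculation gives a reaction energy of -72.4 kcal/mol in free energy (low modes after Grimme, 1 M) between the separate, relaxed molecules of the two sides at ωB97M-V/def2-TZVP//B3LYP-D3(BJ)/def2-SVP in the gas phase.

The climb itself has two entries. Electronic energy alone yields a barrier that comes to 6.7 kcal/mol in electronic energy above the separated molecules at B3LYP-D3(BJ)/def2-SVP in the gas phase. With free energy, the computed saddle point stands at a barrier that comes to 21.6 kcal/mol in free energy (low modes after Grimme, 1 M) above the separated molecules at ωB97M-V/def2-TZVP//B3LYP-D3(BJ)/def2-SVP in the gas phase. The blind forecast of 24.0 kcal/mol for the barrier in free energy (low modes after Grimme, 1 M) above the separated molecules at ωB97M-V/def2-TZVP//B3LYP-D3(BJ)/def2-SVP in the gas phase turned out 2.4 kcal/mol too high.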